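Methyl groups sit on a reacting carbon in both partners of `C[C:3]#[N+:7][CH2-:9].COc1ccccc1[C:8]#[C:5]C>>COc1ccccc1[C:8]1=[C:5](C)[C:3](C)=[N:7][CH2:9]1`. The step drawn here, read from left to right, is a 1,3-dipolar cycloaddition of a nitrile ylide to an alkyne. In the nitrile ylide `[CH2-:9][N+:7]#[C:3]C`, C3 carries a methyl group and is triple-bonded to N7, which bears the formal positive charge. N7 is also bonded to the methylene carbon C9, which has two hydrogens and bears the formal negative charge. In the alkyne `C[C:5]#[C:8]c1ccccc1OC`, C5 carries the second methyl group. C8 carries a phenyl ring with a methoxy group at the ring position ortho to C8. The two ends of the alkyne therefore bear different groups, and the two carbon ends of the ylide, C3 and C9, also differ. As drawn, C3 pairs with C5 and C9 pairs with C8, so two bonds form: C3-C5 and C9-C8. C3-N7 drops to a double bond, and C5-C8 drops to a double bond. New in the product `COc1ccccc1[C:8]1=[C:5](C)[C:3](C)=[N:7][CH2:9]1` is a five-membered ring of four carbons and one nitrogen, with no formal charges. In it, C9 is a methylene group between N7 and the aryl-bearing C8, and the methyl-bearing C3 and C5 are joined to each other. On geometries from B3LYP-D3(BJ)/def2-SVP throughout: electronic energies in the gas phase, with barriers from the separated molecules. At B3LYP/def2-SVP this step's barrier is 14.0 kcal/mol, at B3LYP-D3(BJ)/def2-SVP 6.2 kcal/mol: a move by -7.8 kcal/mol. Over 143 steps of the class, computed alike, that change has a median of -6.3 kcal/mol; its middle eight tenths run from -9.1 kcal/mol to -5.2 kcal/mol: this step lies inside that span. The barrier at B3LYP/def2-SVP with the class's median added came within 2.8 kcal/mol of the barrier at B3LYP-D3(BJ)/def2-SVP in eight of ten or more of these steps: allow for as much on a next step of the class. Taken as it is, this step's barrier at B3LYP/def2-SVP misses the one at B3LYP-D3(BJ)/def2-SVP by 7.8 kcal/mol; the class's median added gives a sum of 7.7 kcal/mol, 1.5 kcal/mol away: within the allowance. The 143 steps counted include this step.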